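`[Au+:2]<-1(<-[CH:4]#[C:1]1CN[C:3](=[O:5])C(=O)N(CC)CC)<-[P](c1c(cccc1)-c1c(cccc1OC)OC)(C1CCCCC1)C1CCCCC1`

The organic partner is a terminal alkyne, C4-C1, held side-on by the gold atom Au2. C4 carries one hydrogen, and C1 carries a methylene group leading to an amide nitrogen. That nitrogen sits on C3, which holds the carbonyl oxygen O5 and a second carbonyl, this one a diethylamide.

`[Au+:2]<-1(<-[CH:4]#[C:1]1CN[C:3](=[O:5])C(=O)N(CC)CC)<-[P](c1c(cccc1)-c1c(cccc1OC)OC)(C1CCCCC1)C1CCCCC1>>[Au:2](/[CH:4]=[C:1]1/[O:5][C:3](=[NH+]C1)C(=O)N(CC)CC)<-[P](c1c(-c2c(OC)cccc2OC)cccc1)(C1CCCCC1)C1CCCCC1`

What happens here is the attack of an amide oxygen on an alkyne bound to gold.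

The ligands of Au2 at the start include a dimethoxybiphenylyl dicyclohexylphosphine. On phosphorus, the cyclohexyl rings and the biaryl stay untouched through the step, and phosphorus sits on Au2 in both drawings.

The source of geometries and energies is OrbMol v2, a neural network potential.

As the drawing has it, C1-O5 forms while Au2-C1 breaks. Walking round the product, C1, O5, C3, the nitrogen and the methylene carbon make a five-membered ring. C4 lies outside that ring, double-bonded to C1, and it holds Au2 and its hydrogen.

The whole is a singly charged cation, taken without a counterion. At the end the drawing places the charge on the ring nitrogen, which keeps its hydrogen and now has a double bond to C3, while O5-C3 has dropped to a single bond.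

What can't I read off the drawing? How far has O5 reached toward C1 at the saddle, and how much of its hold on C1 has gold given up by then? Has gold moved onto C4 yet? Does the alkyne still look like an alkyne there, and has the carbonyl begun to stretch? And what does the climb cost?

Now the shape, point by point. C1-O5 is 2.02 Å at the transition state and 1.49 Å at the end. Au2-C1 is 2.33 Å at the start, 2.72 Å in the transition state and 2.97 Å at the end. Au2-C4 stands at 2.12 Å in the transition structure, against 2.25 Å at the start and 2.06 Å at the end. At the start the angle Au2-C4-C1 is 78°, at the saddle point 105°, at the end 122°. C4-C1 is 1.22 Å at the start, 1.25 Å at the transition state and 1.31 Å at the end, and O5-C3 is 1.21 Å at the start, 1.24 Å in the transition state and 1.28 Å at the end.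

OrbMol v2 approximates ωB97M-V/def2-TZVPD, and a small network taught at that level on like steps corrected its electronic energies.

Now for the energies of the step.

Counting starts at the first minimum, with gas-phase electronic energy.

Getting from the start to the saddle point takes an activation barrier of 12.9 kcal/mol.

One starting conformer underlies the barrier.

The end lies 3.4 kcal/mol above the start, which leaves a return barrier of 9.5 kcal/mol.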